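`CC(=O)O[C:2]1=[CH:1][CH2:4]N(C(C)=O)[CH2:8]1`

An acetyl group sits on the ring nitrogen of the reactant, and an acetoxy group sits on C2. The nitrogen is bonded to C4 and C8, and each of these two carbons carries two hydrogens, among them H4 on C4 and H8 on C8. C2 stands next to C8 and carries the double bond to C1, which stands next to C4. The reactant is a five-membered ring of four carbons and one nitrogen. The step as drawn is `CC(=O)O[C:2]1=[CH:1][CH2:4]N(C(C)=O)[CH2:8]1>>CC(=O)O[c:2]1[cH:1][cH:4]n(C(C)=O)[cH:8]1.[H][H]`. As drawn, from left to right, this step is a loss of dihydrogen from a five-membered ring (a 1,4-elimination across the ring). H4-C4 and C8-H8 break, and H4-H8 forms. In the drawn product, C4-C1 rises to a double bond, C2-C8 rises to a double bond, and C1-C2 drops to a single bond.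

The forecaster mistakenly reasoned that this hydrogen loss, which is in fact a thermally allowed suprafacial process, would be forbidden in the orbital sense. It expected a barrier to match. The forecaster thought that the developing pi system of the ring would soften that barrier. The forecaster assumed that neither substituent would take part directly in the bonds that change. The forecaster thought that losing two carbon-hydrogen bonds against one hydrogen-hydrogen bond and one new pi bond would cost energy. It reasoned that the new stabilisation of the ring would pay that cost back, and it expected the step to end below the reactant.

Here the level is ωB97M-V/def2-TZVP//B3LYP-D3(BJ)/def2-SVP in the gas phase, energies are told in electronic energy and a barrier is measured from the reactant at its lowest located minimum, save where something else is named. The calculation finds a barrier that comes to 62.3 kcal/mol in electronic energy above the reactant at its lowest located minimum at ωB97M-V/def2-TZVP//B3LYP-D3(BJ)/def2-SVP in the gas phase. The blind forecast of 78.0 kcal/mol for the barrier in electronic energy above the reactant at its lowest located minimum at ωB97M-V/def2-TZVP//B3LYP-D3(BJ)/def2-SVP in the gas phase came out 15.7 kcal/mol too high.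

The next term is zero-point energy, and the step shows a barrier that comes to 57.3 kcal/mol in electronic energy with zero-point energy above the reactant at its lowest located minimum at ωB97M-V/def2-TZVP//B3LYP-D3(BJ)/def2-SVP in the gas phase. The enthalpy of activation is the difference in enthalpy between the saddle point and the reactant, with the vibrational and thermal energy of both included. For the enthalpy, the step has a barrier that comes to 56.9 kcal/mol in enthalpy above the reactant at its lowest located minimum at ωB97M-V/def2-TZVP//B3LYP-D3(BJ)/def2-SVP in the gas phase. In free energy, the step shows a barrier that comes to 57.3 kcal/mol in free energy (harmonic, 1 atm) above the reactant at its lowest located minimum at ωB97M-V/def2-TZVP//B3LYP-D3(BJ)/def2-SVP in the gas phase. Treating the low modes apart brings a barrier that comes to 57.5 kcal/mol in free energy (low modes after Grimme, 1 atm) above the reactant at its lowest located minimum at ωB97M-V/def2-TZVP//B3LYP-D3(BJ)/def2-SVP in the gas phase. A change of standard state brings a barrier that comes to 57.3 kcal/mol in free energy (harmonic, 1 M) above the reactant at its lowest located minimum at ωB97M-V/def2-TZVP//B3LYP-D3(BJ)/def2-SVP in the gas phase, and with the low-mode treatment, a barrier that comes to 57.5 kcal/mol in free energy (low modes after Grimme, 1 M) above the reactant at its lowest located minimum at ωB97M-V/def2-TZVP//B3LYP-D3(BJ)/def2-SVP in the gas phase.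

The same geometries also serve other levels. Level after level on the same structures (the saddle point and the minima on both sides, from B3LYP-D3(BJ)/def2-SVP), the barrier in electronic energy above the reactant at its lowest located minimum in the gas phase reads 59.2 kcal/mol at B3LYP-D3(BJ)/def2-SVP, 60.3 kcal/mol at B3LYP-D3(BJ)/def2-TZVP, 64.1 kcal/mol at M06-2X/6-311+G(d,p), 64.1 kcal/mol at ωB97X-D/def2-TZVP and 62.3 kcal/mol at ωB97M-V/def2-TZVP. In electronic energy in the gas phase, the change from B3LYP-D3(BJ)/def2-SVP to M06-2X/6-311+G(d,p)//B3LYP-D3(BJ)/def2-SVP raises the barrier, counted from the reactant at its lowest located minimum, by 4.9 kcal/mol. Likewise, in electronic energy in the gas phase, the change from B3LYP-D3(BJ)/def2-SVP to ωB97X-D/def2-TZVP//B3LYP-D3(BJ)/def2-SVP raises the barrier, counted from the reactant at its lowest located minimum, by 4.9 kcal/mol.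

Where the step leads is the last question. The step ends on a 15.9 kcal/mol reaction energy in electronic energy between the minima at the two ends of the path at ωB97M-V/def2-TZVP//B3LYP-D3(BJ)/def2-SVP in the gas phase. The calculation also has a 14.6 kcal/mol reaction energy in electronic energy between the minima at the two ends of the path at B3LYP-D3(BJ)/def2-SVP in the gas phase. The separate molecules come to an 18.4 kcal/mol reaction energy in electronic energy between the separate, relaxed molecules of the two sides at ωB97M-V/def2-TZVP//B3LYP-D3(BJ)/def2-SVP in the gas phase. As for the energy of the whole step, the blind forecast of -4.0 kcal/mol for the reaction energy in electronic energy between the separate, relaxed molecules of the two sides at ωB97M-V/def2-TZVP//B3LYP-D3(BJ)/def2-SVP in the gas phase came out 22.4 kcal/mol too low.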